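`C/[N+:1]([CH2-:7])=[CH:3]/[C:8](C)=O.C[CH:6]=[CH2:5]>>C[N:1]1[CH2:7][CH2:5][C@H:6](C)[C@H:3]1[C:8](C)=O`

`CC/[CH:3]=[N+:1](/C)[CH2-:7].C[CH:6]=[CH2:5]>>CC[C@H:3]1[N:1](C)[CH2:7][CH2:5][C@@H:6]1C`

Each of the two reactions drawn here, read from left to right, is a 1,3-dipolar cycloaddition of an azomethine ylide to an alkene.

The single change between the two structures is the group on C3: the acetyl member carries an acetyl group there, bonded through its carbonyl carbon C8, and the ethyl member carries an ethyl group. The rest of the two drawings is identical. In each member the dipole is a chain of three atoms, C3, N1 and C7. N1 bears a methyl group and a formal positive charge and is doubly bonded to C3, which also bears one hydrogen, and C7 is a methylene end with a formal negative charge. The alkene in both members is propene, with C5 as its terminal methylene carbon and C6 as the carbon that bears the methyl group. Two bonds form, C3-C6 and C7-C5, and no bond is drawn as breaking. C6-C5 drops to a single bond, and the carbon-nitrogen double bond of the dipole is drawn single in the product. The changed group stands on a reacting atom: C3 acquires the new bond to C6. Each product is a neutral pyrrolidine, a ring of five atoms running N1, C7, C5, C6, C3, with methyl groups on N1 and C6 and the member's own group on C3.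

Electronic energy and the gas phase apply to every barrier here; a gap is called only where it is larger than 1.0 kcal/mol; the two barriers have the same kind of zero: the separated molecules; each structure is the one optimised at B3LYP-D3(BJ)/def2-SVP, whatever the level of its energy.

The acetyl member's barrier stands at 6.7 kcal/mol and the ethyl member's at 2.8 kcal/mol at M06-2X/def2-TZVP, a gap of 3.9 kcal/mol with the ethyl member as the lower.

The acetyl member comes to a barrier of 6.7 kcal/mol at ωB97M-V/def2-TZVP, the ethyl member to one of 2.9 kcal/mol; between the two lies a gap of 3.8 kcal/mol, the ethyl member being the lower.

From M06-2X/def2-TZVP to ωB97M-V/def2-TZVP the acetyl member's barrier moves by 0.0 kcal/mol and the ethyl member's by +0.1 kcal/mol; the gap between the two, counted as the ethyl member's barrier less the acetyl member's, changes from -3.9 kcal/mol to -3.8 kcal/mol, by 0.1 kcal/mol.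

With 93 pairs of 110 reactions of this class counted, a gap moves by 0.2 kcal/mol in the median where a barrier moves by 0.2 kcal/mol (sizes alone), and by 0.4 kcal/mol or less in eight pairs of ten; the order that is called at M06-2X/def2-TZVP, in 60 pairs, stands at ωB97M-V/def2-TZVP in 56, is turned round in none and is too close to call in 4; this pair is among those counted.

Where a further pair of the class comes in, the gap at M06-2X/def2-TZVP stands for the gap at ωB97M-V/def2-TZVP, give or take 0.4 kcal/mol in eight cases of ten; a barrier's own median move, 0.2 kcal/mol, does not exceed a gap's 0.2 kcal/mol; the 0.4 kcal/mol comes from the spread of the gaps' moves and says nothing of the error of either level.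

For this pair the gap's move is 0.1 kcal/mol: within the 0.4 kcal/mol that covers eight cases of ten; the order of the two holds, with the ethyl member the lower at M06-2X/def2-TZVP as at ωB97M-V/def2-TZVP.

How often such an estimate holds was counted on some computed cases of the class; for further cases it may hold less often.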